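Two new bonds have to be made in `CC(=O)O/[CH:6]=[CH:9]/[CH:7]=[CH2:5].C1CC1[CH:3]=[S:4]>>CC(=O)O[C@H:6]1[CH:9]=[CH:7][CH2:5][C@H:3](C2CC2)[S:4]1`: C5-C3 and C6-S4. No bond is drawn as broken outright. C3-S4 drops to a single bond. C5-C7 drops to a single bond. C9-C6 drops to a single bond. C7-C9 rises to a double bond. I read the partners now. The diene `[CH2:5]=[CH:7]/[CH:9]=[CH:6]/OC(C)=O` runs C5, C7, C9, C6, and C6 carries the acetoxy group. In `[S:4]=[CH:3]C1CC1`, C3 is double-bonded to S4 and carries the cyclopropyl ring. The product `CC(=O)O[C@H:6]1[CH:9]=[CH:7][CH2:5][C@H:3](C2CC2)[S:4]1` is a six-membered ring of S4, C3, C5, C7, C9 and C6.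

As drawn, from left to right, this step is a hetero-Diels-Alder reaction of a diene with a thiocarbonyl compound.

I fix the structures now. The saddle point and the minima on both sides were optimised at B3LYP-D3(BJ)/def2-SVP. Every other level is a single point on those geometries. At the saddle point the reacting atoms form a ring of six atoms, and the shape is exo with the cyclopropyl group as reference. How high is the barrier at each level? How far does it differ from level to level? What does the reaction energy come to?

The setting, unless another is named: electronic energy, B3LYP-D3(BJ)/def2-SVP, the gas phase, with a barrier measured from the separated molecules.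

I hold the geometry's own level as my reference and go through the others one at a time. To begin, in electronic energy in the gas phase, the change from B3LYP-D3(BJ)/def2-SVP to B3LYP/6-31G(d)//B3LYP-D3(BJ)/def2-SVP raises the barrier, counted from the separated molecules, by 11.5 kcal/mol. Next, in electronic energy in the gas phase, the change from B3LYP-D3(BJ)/def2-SVP to B3LYP-D3(BJ)/6-31G(d)//B3LYP-D3(BJ)/def2-SVP moves the barrier, counted from the separated molecules, by 0.6 kcal/mol: the two values count as about the same. I note that one and move on. Then, in electronic energy in the gas phase, the change from B3LYP-D3(BJ)/def2-SVP to M06-2X/6-311+G(d,p)//B3LYP-D3(BJ)/def2-SVP raises the barrier, counted from the separated molecules, by 4.2 kcal/mol. Last, in electronic energy in the gas phase, the change from B3LYP-D3(BJ)/def2-SVP to ωB97X-D/def2-SVP//B3LYP-D3(BJ)/def2-SVP raises the barrier, counted from the separated molecules, by 4.8 kcal/mol.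

Now the heights themselves, in that same order of levels. Level after level on the same structures (the saddle point and the minima on both sides, from B3LYP-D3(BJ)/def2-SVP), the barrier in electronic energy above the separated molecules in the gas phase reads 4.2 kcal/mol at B3LYP-D3(BJ)/def2-SVP, 15.7 kcal/mol at B3LYP/6-31G(d), 4.8 kcal/mol at B3LYP-D3(BJ)/6-31G(d), 8.4 kcal/mol at M06-2X/6-311+G(d,p) and 9.0 kcal/mol at ωB97X-D/def2-SVP.

Now the reaction energies, in the same order, starting from the geometry's own level. The step comes with a reaction energy that comes to -36.3 kcal/mol between the separate, relaxed molecules of the two sides, in electronic energy at B3LYP-D3(BJ)/def2-SVP in the gas phase. Next I write down a reaction energy that comes to -26.8 kcal/mol between the separate, relaxed molecules of the two sides, in electronic energy at B3LYP/6-31G(d)//B3LYP-D3(BJ)/def2-SVP in the gas phase. Beside it goes a reaction energy that comes to -35.8 kcal/mol between the separate, relaxed molecules of the two sides, in electronic energy at B3LYP-D3(BJ)/6-31G(d)//B3LYP-D3(BJ)/def2-SVP in the gas phase. Then I have a reaction energy that comes to -39.0 kcal/mol between the separate, relaxed molecules of the two sides, in electronic energy at M06-2X/6-311+G(d,p)//B3LYP-D3(BJ)/def2-SVP in the gas phase. I close with a reaction energy that comes to -42.2 kcal/mol between the separate, relaxed molecules of the two sides, in electronic energy at ωB97X-D/def2-SVP//B3LYP-D3(BJ)/def2-SVP in the gas phase.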